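`Clc1cc[c:2]([N:1]=[N+:8]=[N-:5])[n:4]n1`

What changes between the two sides of this step, atom by atom?

Start with the groups around the reacting atoms. An azide chain sits on C2 of a six-membered ring, its atoms reading N1, N8, N5 from the ring outward, and the ring nitrogen N4 stands directly beside C2: `Clc1cc[c:2]([N:1]=[N+:8]=[N-:5])[n:4]n1>>Clc1cc[c:2]2[n:1][n:8][n:5][n:4]2n1`. The step drawn here, read from left to right, is an azide-tetrazole ring closure.

On the left stands `[N-:5]=[N+:8]=[N:1][c:2]1ccc(Cl)n[n:4]1`, a single ring with two substituents. The ring holds two adjacent nitrogens, N4 and an unlabelled one, and the chlorine stands on the carbon bonded to that unlabelled nitrogen. In the chain, N8 carries a formal positive charge and N5 a formal negative one. On the right stands `Clc1cc[c:2]2[n:1][n:8][n:5][n:4]2n1`, with two fused rings that share C2 and N4. The new five-membered ring consists of C2, N1, N8, N5 and N4: four nitrogens and one carbon. This molecule is drawn with no formal charges. The one new bond is N4-N5, which closes the ring, and the drawing shows no bond lost. N4 has two bonded neighbours on the left and three on the right. C2-N1, a single bond on the left, gains double-bond character as a member of the new ring.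

Reaction energies are differences between the reactant and the product, each at its lowest located minimum; the energies are electronic, in the gas phase; the geometries come from B3LYP-D3(BJ)/def2-SVP and stay the same at both levels. From B3LYP-D3(BJ)/def2-SVP to ωB97M-V/def2-TZVP this step's reaction energy goes from -4.0 kcal/mol to -9.0 kcal/mol: a shift of -5.0 kcal/mol. Among the 401 steps counted for this class, the median shift is -5.7 kcal/mol and eight of ten fall between -6.2 kcal/mol and -5.1 kcal/mol; this step is among those counted and lies over that span. On a further step of the class, its reaction energy at B3LYP-D3(BJ)/def2-SVP less 5.7 kcal/mol stands for the one at ωB97M-V/def2-TZVP, usually to within 0.6 kcal/mol (how far the span above reaches from its median); the margin tells how well the one level can stand in for the other in this class, not how accurate either is. This step by the rule: -4.0 kcal/mol less 5.7 kcal/mol comes to -9.7 kcal/mol, where ωB97M-V/def2-TZVP gives -9.0 kcal/mol; 0.7 kcal/mol apart, outside the margin.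

How often such an estimate holds was counted on some computed cases of the class; for further cases it may hold less often.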